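`C[C:2](/[CH:6]=[C:8](/c1cccc(C#N)c1)[CH:5]=[CH2:4])=[C:9]=O`

The ketene carbon C9 carries the oxygen and is double-bonded to C2, and C2 bears a methyl group. C2 is joined to C6, which is double-bonded to C8. C8 carries a phenyl ring with a cyano group in the meta position and also the vinyl unit C5-C4, whose methylene end is C4. The reaction as drawn is `C[C:2](/[CH:6]=[C:8](/c1cccc(C#N)c1)[CH:5]=[CH2:4])=[C:9]=O>>C[C:2]1=[CH:6][C:8](c2cccc(C#N)c2)=[CH:5][CH2:4][C:9]1=O`. As drawn, from left to right, this step is a six-electron ring closure of a dienylketene to a cyclohexa-2,4-dienone. One bond forms, C9-C4, and it closes a six-membered ring of C2, C6, C8, C5, C4 and C9. C2-C6 rises to a double bond, and C8-C5 rises to a double bond. C9-C2 drops to a single bond, C6-C8 drops to a single bond, and C5-C4 drops to a single bond.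

The saddle point and the minima on both sides were optimised at B3LYP-D3(BJ)/def2-SVP, and every other level below is a single point on those geometries. How high is the barrier to this ring closure, what is the reaction energy, and how far do these numbers differ from level to level? Unless something else is named, an energy here is an electronic energy at B3LYP-D3(BJ)/def2-SVP in the gas phase, and a barrier is counted from the minimum at the reactant end of the path. The calculation finds a 6.5 kcal/mol barrier in electronic energy above the minimum at the reactant end of the path at B3LYP-D3(BJ)/def2-SVP in the gas phase. Beside it stands a reaction energy of -32.7 kcal/mol in electronic energy between the minima at the two ends of the path at B3LYP-D3(BJ)/def2-SVP in the gas phase.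

The basis set is the first thing to change. This level yields a 6.2 kcal/mol barrier in electronic energy above the minimum at the reactant end of the path at B3LYP-D3(BJ)/6-31G(d)//B3LYP-D3(BJ)/def2-SVP in the gas phase. The step also shows a reaction energy of -33.2 kcal/mol in electronic energy between the minima at the two ends of the path at B3LYP-D3(BJ)/6-31G(d)//B3LYP-D3(BJ)/def2-SVP in the gas phase. In electronic energy in the gas phase, the change from B3LYP-D3(BJ)/def2-SVP to B3LYP-D3(BJ)/6-31G(d)//B3LYP-D3(BJ)/def2-SVP moves the barrier, counted from the minimum at the reactant end of the path, by 0.3 kcal/mol, which counts as about the same.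

The next level keeps this basis set and leaves out the dispersion term. On the same geometries the step has a 6.8 kcal/mol barrier in electronic energy above the minimum at the reactant end of the path at B3LYP/6-31G(d)//B3LYP-D3(BJ)/def2-SVP in the gas phase. Next to that stands a reaction energy of -33.1 kcal/mol in electronic energy between the minima at the two ends of the path at B3LYP/6-31G(d)//B3LYP-D3(BJ)/def2-SVP in the gas phase. In electronic energy in the gas phase, the change from B3LYP-D3(BJ)/def2-SVP to B3LYP/6-31G(d)//B3LYP-D3(BJ)/def2-SVP moves the barrier, counted from the minimum at the reactant end of the path, by 0.3 kcal/mol, which counts as about the same.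

A second functional enters on the same basis set. On those geometries the ring closure has a 9.1 kcal/mol barrier in electronic energy above the minimum at the reactant end of the path at M06-2X/6-31G(d)//B3LYP-D3(BJ)/def2-SVP in the gas phase. For the two ends of the step there is a reaction energy of -34.5 kcal/mol in electronic energy between the minima at the two ends of the path at M06-2X/6-31G(d)//B3LYP-D3(BJ)/def2-SVP in the gas phase. In electronic energy in the gas phase, the change from B3LYP-D3(BJ)/def2-SVP to M06-2X/6-31G(d)//B3LYP-D3(BJ)/def2-SVP raises the barrier, counted from the minimum at the reactant end of the path, by 2.6 kcal/mol.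

That functional then goes with another basis set. The result is a 10.1 kcal/mol barrier in electronic energy above the minimum at the reactant end of the path at M06-2X/6-311+G(d,p)//B3LYP-D3(BJ)/def2-SVP in the gas phase. The step comes with a reaction energy of -31.9 kcal/mol in electronic energy between the minima at the two ends of the path at M06-2X/6-311+G(d,p)//B3LYP-D3(BJ)/def2-SVP in the gas phase. In electronic energy in the gas phase, the change from B3LYP-D3(BJ)/def2-SVP to M06-2X/6-311+G(d,p)//B3LYP-D3(BJ)/def2-SVP raises the barrier, counted from the minimum at the reactant end of the path, by 3.7 kcal/mol.

The last level differs in both functional and basis set. Here the ring closure has a 10.1 kcal/mol barrier in electronic energy above the minimum at the reactant end of the path at ωB97M-V/def2-TZVP//B3LYP-D3(BJ)/def2-SVP in the gas phase. Alongside it stands a reaction energy of -33.2 kcal/mol in electronic energy between the minima at the two ends of the path at ωB97M-V/def2-TZVP//B3LYP-D3(BJ)/def2-SVP in the gas phase. In electronic energy in the gas phase, the change from B3LYP-D3(BJ)/def2-SVP to ωB97M-V/def2-TZVP//B3LYP-D3(BJ)/def2-SVP raises the barrier, counted from the minimum at the reactant end of the path, by 3.6 kcal/mol.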